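In `C[C:5]#[N+:8][CH2-:9]` a methyl group sits on C5, which is triple-bonded to N8, and N8 is bonded to C9, a methylene end with two hydrogens. In `C/[CH:3]=[CH:7]\C(F)(F)F` each alkene carbon carries one hydrogen, with a methyl group on C3 and a trifluoromethyl group on C7, and these two groups are drawn cis across the double bond. The whole step as drawn is `C[C:5]#[N+:8][CH2-:9].C/[CH:3]=[CH:7]\C(F)(F)F>>C[C:5]1=[N:8][CH2:9][C@H:3](C)[C@@H:7]1C(F)(F)F`. As drawn, from left to right, this step is a 1,3-dipolar cycloaddition of a nitrile ylide to an alkene. The ylide carries formal charges, plus on N8 and minus on C9, and the product carries none. The product is a single molecule with a five-membered ring of four carbons and one nitrogen. C5-C7 is a new bond between the methyl-bearing carbon of the ylide and the trifluoromethyl-bearing carbon of the alkene. C9-C3 is a new bond between the methylene end and the methyl-bearing carbon of the alkene. C7-C3 drops to a single bond. The carbon-nitrogen triple bond at C5 is drawn as a double bond in the product. C3 and C7 are drawn as stereocentres in the product, and C9 is a ring methylene between N8 and C3. The geometries come from B3LYP-D3(BJ)/def2-SVP and stay the same at both levels; by reaction energy is meant the difference between the separate, relaxed molecules of the two sides; electronic energies in the gas phase are used throughout. The reaction energy of this step is -73.7 kcal/mol at B3LYP-D3(BJ)/def2-SVP, -66.7 kcal/mol at B3LYP-D3(BJ)/def2-TZVP: the reaction energy shifts by +7.0 kcal/mol. Among the 262 steps counted for this class, the median shift is +4.9 kcal/mol, with eight of ten between +4.1 kcal/mol and +5.8 kcal/mol; among those counted, this step lies over that span. Given a further step of the class, add 4.9 kcal/mol to its reaction energy at B3LYP-D3(BJ)/def2-SVP to estimate the one at B3LYP-D3(BJ)/def2-TZVP, give or take 0.9 kcal/mol, as far as that span reaches from the median; what the margin covers is the shift's spread among the counted steps, not the error of either level. Worked on this step, -73.7 kcal/mol plus 4.9 kcal/mol makes -68.8 kcal/mol, against -66.7 kcal/mol at B3LYP-D3(BJ)/def2-TZVP; the two values lie 2.1 kcal/mol apart, outside the margin. B3LYP-D3(BJ)/def2-TZVP puts this step's reaction energy too high: on the same geometries ωB97M-V/def2-TZVP gives -79.2 kcal/mol.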